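`N#C[C:6]1=[CH:1][CH:8]=[CH:2]C1.C[CH:5]=[O:3]>>C[C@@H:5]1[C@@H:2]2C[C@@:6](C#N)([CH:1]=[CH:8]2)[O:3]1`

`N#C[C:6]1=[CH:1][CH:8]=[CH:2]C1.FC(F)(F)[CH:5]=[O:3]>>N#C[C@@:6]12C[C@@H:2]([CH:8]=[CH:1]1)[C@H:5](C(F)(F)F)[O:3]2`

As drawn, from left to right, either reaction is a hetero-Diels-Alder reaction of a diene with a heterodienophile.

The one difference between the two structures is the group on C5: a methyl group in the methyl member, a trifluoromethyl group in the trifluoromethyl member. That group stands directly on a reacting atom: C5 is the carbonyl carbon and one end of a new bond. The diene is the same in both members, a cyclopentadiene ring of five carbons with double bonds between C6 and C1 and between C8 and C2, a methylene carbon linking C2 to C6, and a cyano group on C6. The heterodienophile is acetaldehyde in the methyl member and trifluoroacetaldehyde in the trifluoromethyl member, with O3 as the carbonyl oxygen in each. Two bonds form in both members: C2-C5 joins one diene end to the carbonyl carbon, and C6-O3 joins the other diene end to the oxygen. No bond is drawn as breaking. C5-O3, C1-C6 and C2-C8 each drop to a single bond, and C8-C1 rises to a double bond. Each product is a bridged bicycle with C2 and C6 as bridgeheads, linked by the methylene carbon, by C1 and C8, and by C5 and O3. The cyano group remains on C6, and the varied group remains on C5, next to the ring oxygen.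

A gap is called only where it is larger than 1.0 kcal/mol; for either member a barrier is the height above the separated molecules; the geometries come from B3LYP-D3(BJ)/def2-SVP for both kinds of energy, the harmonic frequencies from the same level; the numbers compared are barriers at B3LYP-D3(BJ)/def2-SVP in the gas phase; zero-point-corrected means that the zero-point energy of the harmonic vibrations is added to the electronic energy. Each member's transition state is the exo one; the endo paths are not compared here.

The barriers in electronic energy are 23.4 kcal/mol for the methyl member and 13.0 kcal/mol for the trifluoromethyl member: the trifluoromethyl member has the lower barrier, by 10.4 kcal/mol.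

In the zero-point-corrected energy, the methyl member has a barrier of 25.8 kcal/mol and the trifluoromethyl member one of 15.1 kcal/mol: the two lie 10.7 kcal/mol apart, and the trifluoromethyl member has the lower barrier.

The methyl member's barrier moves by +2.4 kcal/mol from electronic energy to the zero-point-corrected energy, the trifluoromethyl member's by +2.1 kcal/mol; taken as the trifluoromethyl member's barrier less the methyl member's, the gap is -10.4 kcal/mol in electronic energy and -10.7 kcal/mol in the zero-point-corrected energy, a move of 0.3 kcal/mol.

For the 509 pairs counted in this class, which 516 reactions make up, a gap moves by 0.2 kcal/mol in the median where a barrier moves by 2.1 kcal/mol (sizes alone), and by 0.4 kcal/mol or less in eight pairs of ten; among the 357 pairs with a called gap in electronic energy the order is the same in the zero-point-corrected energy for 344, the other way round for none and too close to call for 13; the count takes in this pair too.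

For a further pair of this class, carry the gap over from electronic energy to the zero-point-corrected energy unchanged and allow 0.4 kcal/mol, which covers eight cases of ten; a single barrier is another matter: its median move, 2.1 kcal/mol, is at least twice the gap's, 0.2 kcal/mol; how true the harmonic treatment is lies outside these numbers.

This pair's own move of the gap, 0.3 kcal/mol, lies within the 0.4 kcal/mol that covers eight cases of ten; the pair's order holds: the trifluoromethyl member has the lower barrier in electronic energy and in the zero-point-corrected energy.

How often such an estimate holds was counted on some computed cases of the class; for further cases it may hold less often.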